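`NC(=O)[CH2:11]/[CH:2]=[CH:1]\[CH:6]=[CH:5]/[CH:4]=[CH2:3]>>NC(=O)/[CH:11]=[CH:2]/[CH:1]=[CH:6]\[CH:5]=[CH:4]/[CH3:3]`

`COC[CH2:11]/[CH:2]=[CH:1]\[CH:6]=[CH:5]/[CH:4]=[CH2:3]>>COC/[CH:11]=[CH:2]/[CH:1]=[CH:6]\[CH:5]=[CH:4]/[CH3:3]`

The two reactions drawn here belong to one class: read from left to right, each is a [1,7]-sigmatropic hydrogen shift.

Common to both reactions is an open chain of seven carbons, running C11, C2, C1, C6, C5, C4, C3, with three alternating double bonds drawn at C2-C1, C6-C5 and C4-C3. C3 is a methylene end, and C11 is a saturated carbon carrying two hydrogens, one of them H11. In each reaction H11-C3 forms and H11-C11 breaks in the same step, which carries H11 from one end of the chain to the other. As drawn, C2-C1, C6-C5 and C4-C3 each drop to a single bond, while C11-C2, C1-C6 and C5-C4 each rise to a double bond. One group differs. In the carbamoyl member, C11 bears the carbamoyl group, attached through its carbonyl carbon; in the methoxymethyl member, C11 bears the methoxymethyl group, attached through its methylene carbon. Either group sits directly on C11, the atom that loses its bond to H11, and no other chain carbon carries a substituent. Each product is again an open-chain triene: C3 now ends the chain as a methyl group, and C11, doubly bonded to C2, keeps the varied group and one hydrogen.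

The barriers are given at B3LYP-D3(BJ)/def2-SVP, in the gas phase, all of them; for either member a barrier is the height above the reactant at its lowest located minimum; one set of geometries, from B3LYP-D3(BJ)/def2-SVP, serves both kinds of energy, and the harmonic frequencies come from there too; no lower barrier is named where the two lie within 1.0 kcal/mol; for the free energies every molecule counts as an ideal gas at 1 atm and 298.15 K.

The carbamoyl member comes to a barrier of 18.9 kcal/mol in electronic energy, the methoxymethyl member to one of 19.9 kcal/mol: the two lie 1.0 kcal/mol apart, too close to call.

In free energy, the carbamoyl member has a barrier of 18.1 kcal/mol and the methoxymethyl member one of 19.5 kcal/mol: the carbamoyl member has the lower barrier, by 1.4 kcal/mol.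

The carbamoyl member's barrier moves by -0.8 kcal/mol from electronic energy to free energy, the methoxymethyl member's by -0.4 kcal/mol; with its sign, as the methoxymethyl member's barrier less the carbamoyl member's, the gap reads +1.0 kcal/mol and then +1.4 kcal/mol: a move of 0.4 kcal/mol.

Over 164 counted pairs, made of 66 reactions of this class, 0.7 kcal/mol is the median size of a barrier's move and 0.3 kcal/mol that of a gap's; eight of ten gaps move by 0.7 kcal/mol or less; 102 of the pairs have a gap that is called in electronic energy: in free energy the order is kept in 79 of these, turned round in none and too close to call in 23; this pair is one of those counted.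

When a further pair of the class is taken up, the estimate of the gap in free energy is the gap in electronic energy, to within 0.7 kcal/mol in eight cases of ten; against a gap's 0.3 kcal/mol, a barrier's own median move is 0.7 kcal/mol: twice as much or more; how true the harmonic treatment is lies outside these numbers.

This pair's gap moves by 0.4 kcal/mol, within the allowance of 0.7 kcal/mol; too close to call in electronic energy, the pair's order is called in free energy: the carbamoyl member has the lower barrier.

How often such an estimate holds was counted on some computed cases of the class; for further cases it may hold less often.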